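Here is the step with its labels, and read it as a drawing: `Fc1ccccc1[C:3](/[CH:4]=[CH:5]\[CH:1]=[CH2:9])=[O:6]>>Fc1ccccc1[C:3]1=[CH:4][CH:5]=[CH:1][CH2:9][O:6]1`. The step drawn here, read from left to right, is a 6 pi electrocyclic ring closure. What sits at the reacting atoms? C3 carries an aryl ring with a fluorine ortho to the point of attachment, and O6 is its carbonyl oxygen. C9 is a bare methylene end with no substituent, and C4, C5 and C1 each carry one hydrogen. What do you have on the left? An open-chain ketone whose carbonyl carbon is joined to a diene, with the double bond between C4 and C5 drawn cis. And on the right? A six-membered ring with one oxygen in it, carrying the fluorophenyl group. Where does that ring come from? Follow the chain from O6 through C3, C4, C5 and C1 to C9: its two ends are the atoms that meet. C9-O6 is the new bond. Is any connection between atoms gone? None is; what is gone are double bonds. C3-O6 drops to a single bond, and so do C5-C4 and C9-C1. C4-C3 rises to a double bond, and so does C1-C5. Energies, geometries and harmonic frequencies alike come from B3LYP-D3(BJ)/def2-SVP, gas phase; in this class one molecule becomes another; the two reaction energies told here are taken between the reactant and the product, each at its lowest located minimum, as the product side's energy less the reactant side's. This step's reaction energy: -1.3 kcal/mol in electronic energy, 0.3 kcal/mol with zero-point energy; the correction is +1.6 kcal/mol. Zero-point energy is what vibrations hold even at absolute zero; the number of molecules stays the same, so no free motion is traded for vibration: the correction comes from vibrations that have grown stiffer or softer. Over all 14,077 computed steps in which one molecule becomes another, whatever their class, none larger than 26 non-hydrogen atoms, 0.0 kcal/mol is the median correction, and from -0.9 kcal/mol to +1.8 kcal/mol lie four in five; for a step whose class is not counted, that gives: the electronic reaction energy as it stands, margin 1.8 kcal/mol. In this class by itself 178 steps are counted: a median correction of +1.9 kcal/mol, with four in five from +1.6 kcal/mol to +2.1 kcal/mol; the step told here stands at the lower end of that range. The class's rule gives a further step's reaction energy with zero-point energy as its electronic reaction energy plus 1.9 kcal/mol, give or take 0.3 kcal/mol (how far that range reaches from its median); the margins told here describe the correction's spread, not the reaction energy's accuracy. This step by the coarser rule: -1.3 kcal/mol unchanged, against 0.3 kcal/mol from the calculation, a gap of 1.6 kcal/mol, inside that rule's margin of 1.8 kcal/mol. With the class's median instead, -1.3 kcal/mol plus 1.9 kcal/mol makes 0.6 kcal/mol, 0.3 kcal/mol away from the computed 0.3 kcal/mol, inside the class's margin of 0.3 kcal/mol; the nearer estimate is the class's.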